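As drawn in `CC(=O)/[CH:7]=[N+:3](\C)[CH2-:6].C[CH:8]=[CH2:9]>>CC(=O)[C@H:7]1[N:3](C)[CH2:6][C@H:8](C)[CH2:9]1`, C7 carries an acetyl group, N3 carries a methyl group and C6 is a bare methylene end. On the alkene, C8 carries a methyl group and C9 is the terminal carbon. The second reaction, `C/[N+:3]([CH2-:6])=[CH:7]\c1ccc(F)cc1.C[CH:8]=[CH2:9]>>C[N:3]1[CH2:6][C@H:8](C)[CH2:9][C@H:7]1c1ccc(F)cc1`, has the same atoms in the same places, with one change: a 4-fluorophenyl group stands on C7. The two dipoles are therefore `[CH2-:6]/[N+:3](C)=[CH:7]/C(C)=O` and `[CH2-:6]/[N+:3](C)=[CH:7]/c1ccc(F)cc1`, and their partner in both cases is propene, `[CH2:9]=[CH:8]C`. Two bonds form, C7-C9 and C6-C8, and a five-membered ring closes. The varied group thus sits directly on an atom that receives a new bond.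

The forecaster reasoned that propene would bring essentially no electronic driving force and that the dipole would have to supply it. It reasoned that the dipole would act through its filled orbital donating into the empty orbital of the alkene. It argued that the acetyl group would draw density out of the dipole and weaken that donation. It judged the 4-fluorophenyl group to be a milder acceptor that would leave the dipole readier to give up density. The forecaster also thought that C7 would have to break its conjugation with the carbonyl as it pyramidalized. The forecaster expected the 4-fluorophenyl member to have the lower barrier and the acetyl member to lie above it by a gap that it estimated.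

What follows is electronic energy at ωB97M-V/def2-TZVP on geometries from B3LYP-D3(BJ)/def2-SVP in the gas phase, with each barrier counted from the separated molecules, wherever nothing else is named. The blind forecast that the 4-fluorophenyl member would have the lower barrier holds: the barrier in electronic energy above the separated molecules at ωB97M-V/def2-TZVP//B3LYP-D3(BJ)/def2-SVP in the gas phase for the acetyl member, 5.0 kcal/mol, is higher than that for the 4-fluorophenyl member, -0.4 kcal/mol. On the size of the difference, the blind forecast of 2.5 kcal/mol for the gap by which the 4-fluorophenyl member would lie below the other, both barriers taken in electronic energy above the separated molecules at ωB97M-V/def2-TZVP//B3LYP-D3(BJ)/def2-SVP in the gas phase, came out 2.9 kcal/mol too small. In the calculation, the barrier in electronic energy above the separated molecules at ωB97M-V/def2-TZVP//B3LYP-D3(BJ)/def2-SVP in the gas phase of the 4-fluorophenyl member lies 5.4 kcal/mol below that of the acetyl member.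

Now the two transition states. By bond order is meant the Wiberg bond order in the IAO basis, at B3LYP-D3(BJ)/def2-SVP. The varied group stands on C7, and the bond to ask about is C7-C9. The two members are about the same in the C7-C9 distance and the share of its change in bond order that C7-C9 has made, all at the transition state. At the other end of the dipole lies C6-C8. In the optimised structures, C6-C8 at the transition state of the 4-fluorophenyl member, 2.43 Å, is longer than that bond at the transition state of the acetyl member, 2.27 Å. For the same bond, the share of its change in bond order that C6-C8 has made at the transition state of the 4-fluorophenyl member, 24%, is smaller than that at the transition state of the acetyl member, 32%.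

Each member can then be read on its own. Within the acetyl member, C6-C8 at the transition state of the acetyl member, 2.27 Å, is shorter than C7-C9, 2.45 Å. Within the 4-fluorophenyl member, C7-C9 at the transition state of the 4-fluorophenyl member, 2.47 Å, is longer than C6-C8, 2.43 Å, and C6-C8 and C7-C9 are about equally far along at the transition state of the 4-fluorophenyl member. As for the position on the path, the transition state is early in both members.

Each path ends at its product, `CC(=O)[C@@H]1C[C@@H](C)CN1C` or `C[C@@H]1C[C@@H](c2ccc(F)cc2)N(C)C1`. The reaction energy in electronic energy between the separate, relaxed molecules of the two sides at ωB97M-V/def2-TZVP//B3LYP-D3(BJ)/def2-SVP in the gas phase for the acetyl member, -60.8 kcal/mol, is higher than that for the 4-fluorophenyl member, -75.7 kcal/mol. The barrier in electronic energy above the separated molecules at B3LYP-D3(BJ)/def2-SVP in the gas phase for the 4-fluorophenyl member, -2.3 kcal/mol, is lower than that for the acetyl member, 1.8 kcal/mol.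

Does the C6-C8 distance at the transition state go along with the barrier here?

In this pair the lower barrier in electronic energy above the separated molecules at ωB97M-V/def2-TZVP//B3LYP-D3(BJ)/def2-SVP in the gas phase goes with the longer C6-C8 distance at the transition state.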